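The question is how high the barrier of the step `CO[C:9](=[O:4])[N-:7][N+:2]#[C:6]C1CC1>>CO[c:9]1[o:4][c:6](C2CC2)[n:2][n:7]1` is, and what "the barrier" stands for once the kind of energy is varied.

One bond has to be made, C6-O4, and the drawing marks none that breaks outright. Beside it, C9-O4 drops to a single bond, N7-C9 rises to a double bond, and C6-N2, triple in the reactant, is double in the product. The formal charges on N7 and N2 in the reactant are gone in the product. The new ring has five atoms, with the cyclopropyl group on one carbon and the methoxy group on the other.

As drawn, from left to right, this step is a ring closure of an N-acyl nitrile imine to a 1,3,4-oxadiazole. The ring closes through the carbonyl oxygen of the alkoxycarbonyl group on nitrogen, not through that group's alkoxy oxygen.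

How high does the saddle point lie above the reactant? What becomes of that figure when zero-point energy comes in, then the thermal terms, then free energy? Does the treatment of low modes move it, and does the standard state? Where does the step end relative to the reactant?

What follows is electronic energy at ωB97M-V/def2-TZVP on geometries from B3LYP-D3(BJ)/def2-SVP in the gas phase, with each barrier counted from the reactant at its lowest located minimum, wherever nothing else is named. On that footing, the calculation gives the step a barrier of 8.0 kcal/mol at ωB97M-V/def2-TZVP//B3LYP-D3(BJ)/def2-SVP in the gas phase, in electronic energy, above the reactant at its lowest located minimum.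

Zero-point energy is the next term to bring in, and with it the step has a barrier of 7.6 kcal/mol at ωB97M-V/def2-TZVP//B3LYP-D3(BJ)/def2-SVP in the gas phase, in electronic energy with zero-point energy, above the reactant at its lowest located minimum. At B3LYP-D3(BJ)/def2-SVP in the gas phase, electronic energy with zero-point energy in place of electronic energy moves the barrier, counted from the reactant at its lowest located minimum, by 0.4 kcal/mol: the two values count as about the same.

The enthalpy of activation is the enthalpy of the saddle point minus that of the reactant at the same temperature. For this step, the computed value is a barrier of 6.9 kcal/mol at ωB97M-V/def2-TZVP//B3LYP-D3(BJ)/def2-SVP in the gas phase, in enthalpy, above the reactant at its lowest located minimum. At B3LYP-D3(BJ)/def2-SVP in the gas phase, enthalpy in place of electronic energy lowers the barrier, counted from the reactant at its lowest located minimum, by 1.1 kcal/mol.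

Next in the sequence comes a barrier of 9.4 kcal/mol at ωB97M-V/def2-TZVP//B3LYP-D3(BJ)/def2-SVP in the gas phase, in free energy (harmonic, 1 atm), above the reactant at its lowest located minimum. At B3LYP-D3(BJ)/def2-SVP in the gas phase, free energy (harmonic, 1 atm) in place of electronic energy raises the barrier, counted from the reactant at its lowest located minimum, by 1.4 kcal/mol.

A separate treatment of the low modes brings the step to a barrier of 8.7 kcal/mol at ωB97M-V/def2-TZVP//B3LYP-D3(BJ)/def2-SVP in the gas phase, in free energy (low modes after Grimme, 1 atm), above the reactant at its lowest located minimum. At B3LYP-D3(BJ)/def2-SVP in the gas phase, free energy (low modes after Grimme, 1 atm) in place of electronic energy moves the barrier, counted from the reactant at its lowest located minimum, by 0.7 kcal/mol: the two values count as about the same.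

The standard state is the remaining choice. With harmonic modes, the step carries a barrier of 9.4 kcal/mol at ωB97M-V/def2-TZVP//B3LYP-D3(BJ)/def2-SVP in the gas phase, in free energy (harmonic, 1 M), above the reactant at its lowest located minimum. With the low modes treated separately, it carries a barrier of 8.7 kcal/mol at ωB97M-V/def2-TZVP//B3LYP-D3(BJ)/def2-SVP in the gas phase, in free energy (low modes after Grimme, 1 M), above the reactant at its lowest located minimum.

That leaves the end of the path. The step has a -31.9 kcal/mol reaction energy at ωB97M-V/def2-TZVP//B3LYP-D3(BJ)/def2-SVP in the gas phase, in electronic energy, between the minima at the two ends of the path. It also has a -23.6 kcal/mol reaction energy at B3LYP-D3(BJ)/def2-SVP in the gas phase, in electronic energy, between the minima at the two ends of the path.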